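The alcohol `N#Cc1cccc(CO)c1` carries its hydroxyl group on a methylene carbon, and that carbon is bonded directly to a benzene ring. On this six-membered ring a cyano group stands meta to the methylene carbon. The aldehyde `CC(C)C=O` has a carbonyl carbon that bears one hydrogen and an isopropyl group, and this molecule contains no ring. Two carbons bearing oxygen therefore face each other in the reaction, one in a hydroxyl group and one in a carbonyl group. With its atoms labelled, the reaction is `N#Cc1cccc([CH2:6][OH:4])c1.CC(C)[CH:1]=[O:7]>>N#Cc1cccc([CH:6]=[O:4])c1.CC(C)[CH2:1][OH:7]`.

Reading the two sides against each other gives the bond changes. On the left, C6 bears H6 and O4, and O4 bears H4. On the right, the former H6 stands on C1 and the former H4 stands on O7. Each hydrogen thus keeps its kind of partner: the one that leaves a carbon arrives at a carbon, and the one that leaves an oxygen arrives at an oxygen. The alcohol loses both hydrogens and ends as the aldehyde `N#Cc1cccc(C=O)c1`. The aldehyde receives them and ends as the alcohol `CC(C)CO`. Each side of the arrow holds one carbonyl group and one hydroxyl group, and the reaction exchanges which carbon bears which. The cyano group, the benzene ring and the isopropyl group keep all their bonds. All of these changes belong to one step, with one saddle point between the two sides.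

Each number in a solvent rests on single points at the gas-phase geometries, in electronic energy at B3LYP-D3(BJ)/def2-SVP, and is set against the gas phase; the barrier is counted from the complex of the two partners; up to 0.5 kcal/mol counts as about the same. The calculation finds a barrier of 29.1 kcal/mol in the gas phase. With the conductor-like model, acetonitrile lowers the barrier by 0.5 kcal/mol; toluene lowers it by 0.2 kcal/mol: both count as about the same as in the gas phase. With SMD, acetonitrile lowers the barrier by 1.3 kcal/mol; toluene lowers it by 0.8 kcal/mol. Between the conductor-like model and SMD the barrier differs most for acetonitrile: by 0.8 kcal/mol, SMD's being the lower. Charges are IAO charges. As drawn, C6 is the carbon on the ring, O4 is its oxygen, H6 and H4 are the hydrogens on these two atoms, and C1 and O7 are the carbonyl carbon and oxygen of the aldehyde; at them H6-C1 and H4-O7 form, H6-C6 and O4-H4 break, C6-O4 rises to a double bond and C1-O7 drops to a single bond. At the transition state the named atoms bear about as much charge, signs aside, as at the reactant end of the path. In every 100 steps computed alike whose named atoms bear about as much charge, signs aside, at the transition state, acetonitrile in the conductor-like model lowers the barrier in 47, raises it in 18 and leaves it about the same in 35: this step belongs to the 35 with about the same barrier; in SMD acetonitrile lowers this step's barrier.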